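`FC(F)(F)[C:7]#[N+:8][O-:9].O=[N+]([O-])/[CH:5]=[CH:2]/C(F)(F)F`

The ring in which the bonds change has five atoms at the transition state: C7, N8 and O9 from one molecule, C2 and C5 from the other. The three-atom unit belongs to trifluoroacetonitrile oxide, `FC(F)(F)[C:7]#[N+:8][O-:9]`. In this molecule C7 carries a trifluoromethyl group and is joined by a triple bond to N8, and N8 carries O9. As drawn, N8 has a formal positive charge and O9 a formal negative charge. The two-atom unit belongs to the open-chain alkene `O=[N+]([O-])/[CH:5]=[CH:2]/C(F)(F)F`, whose carbon-carbon double bond is C2-C5. C5 carries a nitro group and one hydrogen, and C2 carries a trifluoromethyl group and one hydrogen. These two groups stand on opposite sides of the double bond as drawn.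

Two bonds form in the reaction: C7-C2 joins the carbon of the three-atom unit to the alkene carbon with the trifluoromethyl group, and O9-C5 joins the oxygen to the alkene carbon with the nitro group. C2-C5 drops to a single bond, and C7-N8 goes from a triple bond to a double bond. The formal charges on N8 and O9 are gone in the drawn product, `O=[N+]([O-])[C@H:5]1[O:9][N:8]=[C:7](C(F)(F)F)[C@@H:2]1C(F)(F)F`. Its five-membered ring runs from C5 through O9, N8, C7 and C2 back to C5. The trifluoromethyl group of the first molecule stays on C7, now a ring carbon doubly bonded to N8. The second trifluoromethyl group stays on C2, the neighbouring ring atom, which keeps its hydrogen. The nitro group stays on C5, which keeps its hydrogen and is now bonded to the ring oxygen O9. C2 and C5 are both stereocentres in the product as drawn.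

This reaction's class has a card, which rests on 37 reactions of our own computing; each is, as drawn, a 1,3-dipolar cycloaddition of a nitrile oxide to an alkene, and has a path that joins its two ends; all of them pair a nitrile oxide with an (E)-1,2-disubstituted alkene, and have 13 to 16 non-hydrogen atoms in all. A barrier counts from the separated molecules; all energies are electronic, at ωB97M-V/def2-TZVP//B3LYP-D3(BJ)/def2-SVP in the gas phase. Eight of ten barriers of the card lie between 8.7 kcal/mol and 14.1 kcal/mol; the median is 11.5 kcal/mol. The card's test on itself: each member is left out in turn and given the median of the others; the mean absolute error is 1.8 kcal/mol, and 65% of the estimates lie within two kcal/mol. For this reaction the estimate, the median of the other members, is 11.5 kcal/mol. The calculation gives a barrier of 10.1 kcal/mol. This barrier lies inside the span in which eight of ten of the card's barriers lie. The estimate missed by 1.4 kcal/mol, too high; that is about as large as the card's mean error of 1.8 kcal/mol. At the saddle point, C7-C2: between 2.10 Å and 2.23 Å in eight of ten of the card's reactions, 2.19 Å by the card's estimate, 2.16 Å in the calculation; O9-C5: between 2.22 Å and 2.42 Å in eight of ten of the card's reactions, 2.31 Å by the card's estimate, 2.34 Å in the calculation. Judged by how far the bond changes have come, the transition state is early.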